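All the forecaster had to work with was the pair of drawn structures, the list of bonds that change, the level and the medium; it saw no number from the calculation. The step in front of it was `C[C:5]([CH:8]=[CH2:6])=[CH2:9].CC[C:3]#[C:1]C(=O)OC>>CC[C:3]1=[C:1](C(=O)OC)[CH2:6][CH:8]=[C:5](C)[CH2:9]1`. The step drawn here, read from left to right, is a Diels-Alder reaction with an alkyne as the dienophile. Turning an acyl group about its bond to the alkyne carbon can give more than one saddle point, and only one of them is given here, so its barrier is not shown to be the lowest; in a check of twelve reactions of ester and ketone alkynes (b3lyp-d3bj with def2-svp, three starts each, one group turned) two or three were found, the next about as high as the lowest on ten. Partner A is `[CH2:6]=[CH:8][C:5](=[CH2:9])C`, which bears C5, C6, C8 and C9, and partner B is `CC[C:3]#[C:1]C(=O)OC`, which bears C1 and C3.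

Anyone who makes molecules can read the drawing quickly. On partner A the methyl group sits on C5, and C6 and C9 are the two methylene ends. On partner B the ester group sits on C1 and the ethyl group sits on C3. C6 joins C1 and C9 joins C3, so two new bonds form and a six-membered ring closes.

The forecaster reasoned that the ester group on C1 would lower the empty orbital of partner B. It expected the larger coefficient of the highest occupied orbital of partner A to sit on C6 at the end remote from the methyl group, but this premise is probably mistaken, as the usual picture puts the larger coefficient on C9. The ethyl group on C3 was thought to hold back C9-C3 as well. The forecaster concluded that the transition state should carry a short C6-C1 and a long C9-C3. The forecaster argued that the barrier should stand above that of a matching alkene because the linear alkyne would have to bend and partner A would have to reach the right conformation. The forecaster expected the step to be strongly exothermic, and it reasoned that the transition state should therefore be early with long forming bonds.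

Now to the saddle point that the calculation locates. The optimised structure has a single imaginary frequency of 392i cm-1, and the path has a single stage. At the ester carbon the saddle point has C6-C1 at 2.42 Å at the transition state, and the closed ring has C6-C1 at 1.51 Å at the product end of the path. The blind forecast of 2.20 Å for C6-C1 at the transition state proved 0.22 Å too short. On the ethyl side the structure has C9-C3 at 2.19 Å, and the closed ring has C9-C3 at 1.51 Å at the product end of the path. For this second distance, the blind forecast of 2.50 Å for C9-C3 at the transition state proved 0.31 Å too long. The motion across the saddle point divides as well: C6-C1 makes up 38% of the stretching of the two forming bonds in the imaginary mode, and C9-C3 makes up 62% of the stretching of the two forming bonds in the imaginary mode.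

Two terms come in next: by bond order is meant the Wiberg bond order in the IAO basis, by charge the IAO charge, at B3LYP-D3(BJ)/def2-SVP. The new bonds show a bond order of 0.23 for C6-C1 at the transition state and a bond order of 0.34 for C9-C3. Along the carbon chain of partner A, the saddle point carries a bond order of 1.63 for C6-C8 and a bond order of 1.52 for C5-C9, with a bond order of 1.28 for C8-C5 in the middle. The alkyne of partner B stands at a bond order of 2.40 for C1-C3. C6-C1 has made 22% of its change in bond order, and C9-C3 has made 33% of its change in bond order. The two forming bonds have made 28% of their change in bond order on average, with a synchronicity of 0.81 at the transition state. The blind forecast that the transition state would be early holds: the transition state is early. Between the two molecules, partner A has given up 0.11 e of charge at the transition state, and partner B has taken up 0.11 e of charge at the transition state.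

Now for the energies. The setting, unless another is named: electronic energy, ωB97M-V/def2-TZVP//B3LYP-D3(BJ)/def2-SVP, the gas phase, with a barrier measured from the separated molecules. Getting the molecules into position has a price, and it takes 15.1 kcal/mol of electronic energy to distort partner A into its transition-state shape at B3LYP-D3(BJ)/def2-SVP in the gas phase. It also takes 13.5 kcal/mol of electronic energy to distort partner B into its transition-state shape at B3LYP-D3(BJ)/def2-SVP in the gas phase. Against that bill stands an electronic interaction energy of -13.5 kcal/mol between the two distorted partners at the transition state at B3LYP-D3(BJ)/def2-SVP in the gas phase. For the complete step the calculation has a reaction energy of -65.6 kcal/mol at ωB97M-V/def2-TZVP//B3LYP-D3(BJ)/def2-SVP in the gas phase, in electronic energy, between the separate, relaxed molecules of the two sides. As for the climb itself, level after level on the same structures (the saddle point and the minima on both sides, from B3LYP-D3(BJ)/def2-SVP), the barrier in electronic energy above the separated molecules in the gas phase reads 15.2 kcal/mol at B3LYP-D3(BJ)/def2-SVP, 14.3 kcal/mol at B3LYP-D3(BJ)/6-31G(d), 18.3 kcal/mol at M06-2X/6-31G(d), 22.3 kcal/mol at ωB97X-D/def2-TZVP and 21.1 kcal/mol at ωB97M-V/def2-TZVP. The blind forecast of 22.0 kcal/mol for the barrier in electronic energy above the separated molecules at ωB97M-V/def2-TZVP//B3LYP-D3(BJ)/def2-SVP in the gas phase proved 0.9 kcal/mol too high, which counts as a hit.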